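`CO[C:8]1=[CH:1][C@@H:5]2[C:6](=O)[O:10][C@H:11]1[C:9](C)=[CH:4]2`

C8 carries a methoxy group and C9 a methyl group, and both are bonded to C11, which also carries O10 and one hydrogen, in the reaction `CO[C:8]1=[CH:1][C@@H:5]2[C:6](=O)[O:10][C@H:11]1[C:9](C)=[CH:4]2>>CO[c:8]1[cH:1][cH:5][cH:4][c:9](C)[cH:11]1.O=[C:6]=[O:10]`. As drawn, from left to right, this step is a retro-Diels-Alder loss of carbon dioxide from the bicyclic adduct of a 2-pyrone and an alkyne. The reactant is a bridged lactone: C5 and C11 are its bridgeheads, and three bridges join them, namely C1 and C8, C4 and C9, and the ester link of C6 and O10. C6 carries a carbonyl oxygen and is bonded to C5, which bears one hydrogen and has C1 and C4 as its other neighbours. C1 and C4 each carry one hydrogen, and C1-C8 and C4-C9 are the two carbon-carbon double bonds of the reactant. Two molecules stand on the product side. One is a benzene ring in which C8 and C9 stand meta to each other, with C11 between them. The other is carbon dioxide, made up of C6, O10 and the carbonyl oxygen. C5-C6 breaks and C11-O10 breaks. Every bond of the two products joins a pair of atoms already bonded in the reactant. O10-C6 rises to a double bond. C1-C8 and C4-C9 become ring bonds of the benzene, as do C5-C1, C5-C4, C8-C11 and C11-C9. A reaction energy is the difference between the separate, relaxed molecules of the two sides; one set of geometries, optimised at B3LYP-D3(BJ)/def2-SVP, serves both levels; the comparison is of electronic energies in the gas phase. For this step the calculation gives a reaction energy of -50.3 kcal/mol at B3LYP/def2-SVP and of -45.0 kcal/mol at B3LYP-D3(BJ)/def2-SVP, a shift of +5.3 kcal/mol. For this class (367 counted steps), the median shift is +5.7 kcal/mol, with eight of ten between +5.4 kcal/mol and +6.4 kcal/mol; this step is among those counted and lies under that span. Given a further step of the class, its reaction energy at B3LYP/def2-SVP plus 5.7 kcal/mol stands for the one at B3LYP-D3(BJ)/def2-SVP, give or take 0.7 kcal/mol (how far the span above reaches from its median); that margin is on the change of level alone. Worked on this step, -50.3 kcal/mol plus 5.7 kcal/mol makes -44.6 kcal/mol; the value computed at B3LYP-D3(BJ)/def2-SVP is -45.0 kcal/mol; 0.4 kcal/mol apart, inside the margin; a step beyond the span's end nearer the median can still lie inside the margin, which is the span's longer side.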